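`CC(=O)O/[C:4](=[CH:3]/[CH-:1][N+:7](C)=[CH2:6])[CH3:5]`

When H5 crosses from C5 to C6, how far has that crossing come at the saddle point, and what does it cost?

Here is the step as drawn: `CC(=O)O/[C:4](=[CH:3]/[CH-:1][N+:7](C)=[CH2:6])[CH3:5]>>CC(=O)O[C:4](/[CH:3]=[CH:1]\[N:7](C)[CH3:6])=[CH2:5]`.

As drawn, from left to right, this step is a [1,6] shift of hydrogen from a methyl group, cis to the dipole on the far carbon of the vinyl group, to the methylene end of a vinyl azomethine ylide, giving an N-methyl-1-aminodiene.

Read the structures with me. H5 starts on C5, the methyl carbon attached to C4. C4 also carries an acetoxy group, and N7 carries a methyl group. C5 and C6 are linked through the chain of C4, C3, C1 and N7. As drawn, N7 bears the positive formal charge and C1 the negative one, and the product has no formal charges. One bond forms, H5-C6, and one breaks, H5-C5. Along the chain, C5-C4 rises to a double bond and C3-C1 rises to a double bond, while C4-C3 drops to a single bond and N7-C6 drops to a single bond. So what do you ask? How long are the two bonds to H5 at the saddle point? Which of them has come further? Does H5 carry any change of charge with it?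

Take the lengths. The optimised structures have H5-C5 measuring 1.11 Å at the reactant end of the path and H5-C6 measuring 1.11 Å at the product end of the path. The saddle point has 1.53 Å for H5-C6 and 1.28 Å for H5-C5 at the transition state, and it shows a single imaginary frequency of 886i cm-1. Of the stretching of the two forming and breaking bonds in the imaginary mode, H5-C6 makes up 59%.

Lengths alone leave the question of progress open, and for that you need a definition: by bond order is meant the Wiberg bond order in the IAO basis, by charge the IAO charge, at B3LYP-D3(BJ)/def2-SVP. What do you find? H5-C6 stands at 34% of its change in bond order at the transition state, and H5-C5 stands at 35% of its change in bond order. H5-C5 and H5-C6 are about equally far along at the transition state.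

Where does that place the saddle point between the two ends? This is an early transition state. Is there an intermediate on the way? The path runs in one stage.

Now the charge on the travelling atom: the calculation has 0.14 e on H5 at the reactant end of the path and 0.14 e on H5 at the transition state. And the carbon it leaves? Here you read -0.40 e on C5 at the reactant end of the path and -0.39 e on C5 at the transition state.

How high is the climb? Unless the sentence names something else, read every energy as electronic energy at ωB97M-V/def2-TZVP on geometries from B3LYP-D3(BJ)/def2-SVP in the gas phase and every barrier as measured from the minimum at the reactant end of the path. The calculation gives a barrier of 6.9 kcal/mol in electronic energy above the minimum at the reactant end of the path at ωB97M-V/def2-TZVP//B3LYP-D3(BJ)/def2-SVP in the gas phase.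

Does a polar continuum change the picture? At B3LYP-D3(BJ)/def2-SVP, in electronic energy, the SMD (solvation model based on density) continuum model of acetonitrile in place of the gas phase moves the barrier, counted from the minimum at the reactant end of the path, by 0.2 kcal/mol: the two values count as about the same.

And where does the step end? It ends with a -25.9 kcal/mol reaction energy in electronic energy between the minima at the two ends of the path at ωB97M-V/def2-TZVP//B3LYP-D3(BJ)/def2-SVP in the gas phase.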